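Which bonds have to be made, which have to be broken, and between which atoms, in `C1CC1[C:9]#[N+:8][O-:1].CO[C:3]#[CH:6]>>CO[c:3]1[o:1][n:8][c:9](C2CC2)[cH:6]1`?

The step drawn here, read from left to right, is a 1,3-dipolar cycloaddition of a nitrile oxide to an alkyne.

Two bonds have to be made, C9-C6 and O1-C3. Both are new on the product side, and no bond is lost outright. Take the left side one molecule at a time. The nitrile oxide `C1CC1[C:9]#[N+:8][O-:1]` has C9 triple-bonded to N8, with a formal positive charge on N8 and a formal negative charge on O1, and C9 carries a cyclopropyl ring. The alkyne `CO[C:3]#[CH:6]` has C3 triple-bonded to C6; C3 carries a methoxy group through its oxygen, and C6 carries one hydrogen. The right side is one molecule, `CO[c:3]1[o:1][n:8][c:9](C2CC2)[cH:6]1`, built on a five-membered ring that runs O1, N8, C9, C6, C3 and closes from C3 back to O1. The formal charges on N8 and O1 are gone there. In one Kekulé drawing of that ring, C9-N8 is a double bond where the nitrile oxide has a triple bond, and C6-C3 is a double bond where the alkyne has a triple bond. C3 now has two oxygen neighbours, O1 in the ring and the methoxy oxygen. C9 has N8, C6 and a cyclopropyl carbon as its neighbours.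

Each reaction energy is taken between the separate, relaxed molecules of the two sides; both levels are run on one set of geometries, from B3LYP-D3(BJ)/def2-SVP; the energies are electronic, in the gas phase. At M06-2X/def2-TZVP this step's reaction energy is -89.7 kcal/mol; at ωB97M-V/def2-TZVP it is -95.0 kcal/mol: the reaction energy shifts by -5.3 kcal/mol. Within the class, over 231 counted steps, shifts run from -5.4 kcal/mol to -3.9 kcal/mol in eight cases of ten, with a median of -4.8 kcal/mol; this step is among those counted and lies inside that span. With a further step of this class in hand, the estimate of the reaction energy at ωB97M-V/def2-TZVP is the value at M06-2X/def2-TZVP less 4.8 kcal/mol, with a margin of 0.9 kcal/mol (how far the span above reaches from its median); what the margin covers is the shift's spread among the counted steps, not the error of either level. Applied to this step, the rule turns -89.7 kcal/mol into -94.5 kcal/mol (less 4.8 kcal/mol), where ωB97M-V/def2-TZVP gives -95.0 kcal/mol; 0.5 kcal/mol apart, inside the margin.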